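Student: When somebody quotes "the barrier" of this cycloaddition, which number do they mean?

Tutor: Let us begin with the structures, and the numbers will come when we need them. One partner is `C[N-:9][N+:7]#[C:6]c1ccc(F)cc1`. Its reacting atoms are C6, N7 and N9 in a row. C6 carries the fluorophenyl ring, N9 carries a methyl group and the formal negative charge, and N7 between them carries the formal positive charge. The other partner is `Cl[C:8]#[CH:3]`, an alkyne in which C8 bears the chlorine atom and C3 bears a hydrogen atom. The product is `C[n:9]1[n:7][c:6](-c2ccc(F)cc2)[cH:3][c:8]1Cl`, a ring of five atoms as drawn. To get there, C6-C3 forms and N9-C8 forms. The chlorine thus ends up on the carbon next to the methylated nitrogen, and the ring carbon with the hydrogen atom ends up next to the carbon with the aryl group. At the saddle point the reacting atoms form a ring of five atoms.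

Now your question splits into several. How high is this saddle point? Counted from where? And what does the same geometry give at other levels and in other media?

A convention has to come before any energy: the level is ωB97M-V/def2-TZVP//B3LYP-D3(BJ)/def2-SVP in the gas phase and the energies are given in electronic energy, unless something else is named; a barrier is counted from the separated molecules. With that settled, the calculation finds a barrier of 7.0 kcal/mol in electronic energy above the separated molecules at ωB97M-V/def2-TZVP//B3LYP-D3(BJ)/def2-SVP in the gas phase.

The two partners can also meet in a complex on the way to the saddle point, and that complex is a second starting point. From there, the same saddle point stands at a barrier of 9.7 kcal/mol in electronic energy above the complex of the two partners at ωB97M-V/def2-TZVP//B3LYP-D3(BJ)/def2-SVP in the gas phase. How far apart do the two zeros lie at the geometry's own level? In the optimised structures, counted from the complex of the two partners the barrier in electronic energy at B3LYP-D3(BJ)/def2-SVP in the gas phase is 3.8 kcal/mol higher than counted from the separated molecules. The depth of the complex is no sharp number here: in a double-zeta basis close partners borrow each other's basis functions, and that lowers both the complex and the transition state by a few kcal/mol against the separated molecules.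

Next comes the level of theory, with the geometries left untouched: with the saddle point and the minima on both sides kept as optimised at B3LYP-D3(BJ)/def2-SVP, the barrier in electronic energy above the separated molecules in the gas phase comes to 3.6 kcal/mol at B3LYP-D3(BJ)/def2-SVP, 8.7 kcal/mol at B3LYP/6-31G(d), 3.3 kcal/mol at PBE0-D3(BJ)/def2-SVP and 7.0 kcal/mol at ωB97M-V/def2-TZVP. Set against the geometry's own level, in electronic energy in the gas phase, the change from B3LYP-D3(BJ)/def2-SVP to B3LYP/6-31G(d)//B3LYP-D3(BJ)/def2-SVP raises the barrier, counted from the separated molecules, by 5.1 kcal/mol. For the other hybrid functional, in electronic energy in the gas phase, the change from B3LYP-D3(BJ)/def2-SVP to PBE0-D3(BJ)/def2-SVP//B3LYP-D3(BJ)/def2-SVP moves the barrier, counted from the separated molecules, by 0.3 kcal/mol, which counts as about the same.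

The medium comes at the end. For acetonitrile in one continuum model, going from the gas phase to a conductor-like polarizable continuum model of acetonitrile at B3LYP-D3(BJ)/def2-SVP, in electronic energy, moves the barrier, counted from the separated molecules, by 0.9 kcal/mol, which counts as about the same. With the other model of that solvent, going from the gas phase to the SMD (solvation model based on density) continuum model of acetonitrile at B3LYP-D3(BJ)/def2-SVP, in electronic energy, moves the barrier, counted from the separated molecules, by 0.2 kcal/mol, which counts as about the same. For toluene, going from the gas phase to a conductor-like polarizable continuum model of toluene at B3LYP-D3(BJ)/def2-SVP, in electronic energy, moves the barrier, counted from the separated molecules, by 0.6 kcal/mol, which counts as about the same. And finally, going from the gas phase to the SMD (solvation model based on density) continuum model of toluene at B3LYP-D3(BJ)/def2-SVP, in electronic energy, moves the barrier, counted from the separated molecules, by 0.2 kcal/mol, which counts as about the same.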